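`[Cl:5][C:3][Cl:9].CC(C)(c1ccc(C(F)(F)F)cc1)[C:2]#[CH:6]`

C3 in the carbene `[Cl:5][C:3][Cl:9]` carries two chlorine atoms, Cl5 and Cl9, and nothing else. The alkyne `[CH:6]#[C:2]C(C)(C)c1ccc(C(F)(F)F)cc1` has two different ends. C6 bears a hydrogen atom. C2 bears a quaternary carbon, and that carbon carries two methyl groups and a benzene ring with a trifluoromethyl group at the para position. The step as drawn is `[Cl:5][C:3][Cl:9].CC(C)(c1ccc(C(F)(F)F)cc1)[C:2]#[CH:6]>>CC(C)(c1ccc(C(F)(F)F)cc1)[C:2]1=[CH:6][C@@:3]1([Cl:5])[Cl:9]`. As drawn, from left to right, this step is an addition of a singlet carbene to an alkyne (a cyclopropene forms). Two bonds form, C3-C6 and C3-C2, and they close a ring of three carbon atoms. C2 and C6 are joined by a triple bond in the alkyne and by a double bond in the ring of `CC(C)([C:2]1=[CH:6][C:3]1([Cl:5])[Cl:9])c1ccc(C(F)(F)F)cc1`. Both chlorine atoms stay on C3 as drawn, and the hydrogen atom stays on C6.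

From these structures one would expect an electrophilic carbene that seeks the alkyne carbon least shielded. The carbene would be expected to lean toward one alkyne carbon and to close the second bond subsequently. The tertiary group on C2 should block access to that carbon, so the forecaster expected C6 to be engaged first. The forecaster concluded that C3-C6 would change before C3-C2. Additions to alkynes should be slower than additions to alkenes, so the forecaster expected a real barrier. The forecaster assumed a strongly exothermic step, so the transition state should lie early and both new bonds should still be long there. The forecaster reasoned that a single transition state with no intermediate would give a path in one stage.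

Energies are given in electronic energy at B3LYP-D3(BJ)/def2-SVP in the gas phase, unless something else is named, and a barrier is counted from the complex of the two partners. Throughout, by bond order is meant the Wiberg bond order in the IAO basis. Where on the path does the transition state lie? The transition state comes at 35% of the stretch of the path in which the bonds change. The atoms to look at there are C3, C6 and C2: 35% into the stretch of the path in which the bonds change, the electronic energy at B3LYP-D3(BJ)/def2-SVP in the gas phase stands at 3.7 kcal/mol above the complex of the two partners; C3-C6 is 2.61 Å long (bond order 0.26), C3-C2 is 2.16 Å long (0.27). The climb to this point comes out as a barrier of 7.3 kcal/mol in electronic energy above the complex of the two partners at ωB97M-V/def2-TZVP//B3LYP-D3(BJ)/def2-SVP in the gas phase, and the path's own profile has a barrier of 3.7 kcal/mol in electronic energy above the complex of the two partners at B3LYP-D3(BJ)/def2-SVP in the gas phase. The blind forecast of 9.0 kcal/mol for the barrier in electronic energy above the complex of the two partners at B3LYP-D3(BJ)/def2-SVP in the gas phase lies 5.3 kcal/mol over the calculated value. On the position of the saddle point, the blind forecast that the transition state would be early holds: the two forming bonds have made 25% of their change in bond order at the transition state, on average: by that measure (under 40% early, over 60% late) it is early; where it lies on the way, in per cent of the stretch, is another measure.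

Do C3-C6 and C3-C2 change together or one after the other? The blind forecast that C3-C6 would change before C3-C2 along the path is one that the numbers lean against: they put C3-C2 ahead, though not by enough on every measure for a firm call. The forecast that the path would run in one stage does not hold: the path runs in two stages through a single transition state, with no minimum between them.

Next comes C3 again, with its neighbours C6 and C2: 75% into the stretch of the path in which the bonds change, the electronic energy at B3LYP-D3(BJ)/def2-SVP in the gas phase stands at 19.8 kcal/mol below the complex of the two partners; C3-C6 is 2.09 Å long (bond order 0.74), C3-C2 is 1.50 Å long (0.98). At 75% of that stretch the path is not yet at its end: the energy there lies 47.3 kcal/mol above the minimum at the product end of the path. The calculation gives a reaction energy of -67.1 kcal/mol in electronic energy between the minima at the two ends of the path at B3LYP-D3(BJ)/def2-SVP in the gas phase.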